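The furan `Br[c:4]1[cH:5][cH:8][cH:2]o1` carries a bromine on C4, the ring carbon next to the ring oxygen, and C2 on the other side of that oxygen bears hydrogen. The aldehyde `[O:9]=[CH:7]C(F)F` has a difluoromethyl group on its carbonyl carbon C7, and O9 is the carbonyl oxygen. The step as drawn is `Br[c:4]1o[cH:2][cH:8][cH:5]1.FC(F)[CH:7]=[O:9]>>FC(F)[C@@H:7]1[C@:4]2(Br)O[C@@H:2]([CH:8]=[CH:5]2)[O:9]1`.

As drawn, from left to right, this step is a hetero-Diels-Alder reaction of a diene with a heterodienophile.

Two bonds form, C4-C7 and C2-O9, and they tie the five-membered ring of the furan to the aldehyde. C7-O9 drops to a single bond. C4-C5 and C8-C2 drop to single bonds and C5-C8 rises to a double bond. C4 keeps its bromine in the bridged product. The transition state here is the exo one, with a ring of six reacting atoms.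

The forecaster reasoned that the furan must give up the stabilisation of its ring, and it expected that loss to raise the barrier. It reasoned that the difluoromethyl group should make the carbonyl carbon easier to attack. The forecaster argued that the bromine on C4 would slightly dampen the furan and add some cost at that carbon. The forecaster thought that trading a strong carbonyl pi bond and the ring stabilisation for two new single bonds would gain the step very little; it expected the product to lie slightly below the reactants.

Now for the height of the barrier. Unless something else is named, barriers are counted from the separated molecules and given in electronic energy, in the gas phase, at ωB97M-V/def2-TZVP//B3LYP-D3(BJ)/def2-SVP. The step shows a barrier of 20.6 kcal/mol at ωB97M-V/def2-TZVP//B3LYP-D3(BJ)/def2-SVP in the gas phase, in electronic energy, above the separated molecules. The blind forecast of 27.0 kcal/mol for the barrier in electronic energy above the separated molecules at ωB97M-V/def2-TZVP//B3LYP-D3(BJ)/def2-SVP in the gas phase proved 6.4 kcal/mol too high.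

That is the bare electronic energy, and other kinds of energy can be quoted for the same saddle point. Next in the series comes a barrier of 22.1 kcal/mol at ωB97M-V/def2-TZVP//B3LYP-D3(BJ)/def2-SVP in the gas phase, in electronic energy with zero-point energy, above the separated molecules. Enthalpy gives a barrier of 21.3 kcal/mol at ωB97M-V/def2-TZVP//B3LYP-D3(BJ)/def2-SVP in the gas phase, in enthalpy, above the separated molecules. Free energy brings a barrier of 36.0 kcal/mol at ωB97M-V/def2-TZVP//B3LYP-D3(BJ)/def2-SVP in the gas phase, in free energy (harmonic, 1 atm), above the separated molecules. Treating the low modes after Grimme gives a barrier of 36.2 kcal/mol at ωB97M-V/def2-TZVP//B3LYP-D3(BJ)/def2-SVP in the gas phase, in free energy (low modes after Grimme, 1 atm), above the separated molecules. A free energy for dissolved species refers to a standard state, the agreed concentration at which every species is taken to be present. On that footing the harmonic treatment gives a barrier of 34.1 kcal/mol at ωB97M-V/def2-TZVP//B3LYP-D3(BJ)/def2-SVP in the gas phase, in free energy (harmonic, 1 M), above the separated molecules. The low modes after Grimme then give a barrier of 34.3 kcal/mol at ωB97M-V/def2-TZVP//B3LYP-D3(BJ)/def2-SVP in the gas phase, in free energy (low modes after Grimme, 1 M), above the separated molecules.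

So far every barrier has started from the separated molecules. The other starting point is the complex that the two partners form. From there the step shows a barrier of 24.0 kcal/mol at ωB97M-V/def2-TZVP//B3LYP-D3(BJ)/def2-SVP in the gas phase, in electronic energy, above the complex of the two partners. Free energy from that zero, with the low modes after Grimme, shows a barrier of 27.9 kcal/mol at ωB97M-V/def2-TZVP//B3LYP-D3(BJ)/def2-SVP in the gas phase, in free energy (low modes after Grimme, 1 atm), above the complex of the two partners. Counted from the complex of the two partners the barrier in electronic energy at B3LYP-D3(BJ)/def2-SVP in the gas phase is 5.6 kcal/mol higher than counted from the separated molecules. Keep basis-set superposition in mind: with a double-zeta basis, partners that sit close use each other's basis functions, so the complex and the saddle point both come out a few kcal/mol too low relative to the separated molecules.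

What remains is where the step leads. The separated molecules and the product have a reaction energy of -4.8 kcal/mol at ωB97M-V/def2-TZVP//B3LYP-D3(BJ)/def2-SVP in the gas phase, in electronic energy, between the separate, relaxed molecules of the two sides. On the energy of the whole step, the blind forecast of -3.0 kcal/mol for the reaction energy in electronic energy between the separate, relaxed molecules of the two sides at ωB97M-V/def2-TZVP//B3LYP-D3(BJ)/def2-SVP in the gas phase proved 1.8 kcal/mol too high, which counts as a hit. The two ends of the path have a reaction energy of -1.5 kcal/mol at ωB97M-V/def2-TZVP//B3LYP-D3(BJ)/def2-SVP in the gas phase, in electronic energy, between the minima at the two ends of the path. The same two ends also have a reaction energy of 4.4 kcal/mol at B3LYP-D3(BJ)/def2-SVP in the gas phase, in electronic energy, between the minima at the two ends of the path.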